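Groups at the reacting atoms, as drawn: `CO[B:5](OC)[CH2:2]/[CH:1]=[CH:8]/Cl.FC[CH:3]=[O:9]>>CO[B:5](OC)[O:9][C@@H:3](CF)[C@H:8](Cl)[CH:1]=[CH2:2]`. As drawn, from left to right, this step is an allylboration of an aldehyde.

Left side, two molecules. In `CO[B:5]([CH2:2]/[CH:1]=[CH:8]/Cl)OC`, B5 bears two methoxy groups and is joined to the methylene carbon C2; next along is C1, double-bonded to C8, and C8 carries a chlorine. `[O:9]=[CH:3]CF` is the aldehyde: C3 is double-bonded to O9 and carries one hydrogen and a fluoromethyl group.

Right side, one molecule: `[CH2:2]=[CH:1][C@@H:8](Cl)[C@H:3](CF)[O:9][B:5](OC)OC`. New here: C8-C3 and B5-O9. Gone: C2-B5. C1-C2 rises to a double bond, with C2 as the methylene end. C8-C1 drops to a single bond, and O9-C3 drops to a single bond as well. B5 passes from C2 to O9, and its three neighbours in the product are all oxygens: two methoxy oxygens and O9. C8 has four different neighbours: chlorine, hydrogen, C1 and C3. C3 has four different ones as well: O9, hydrogen, the fluoromethyl carbon and C8. Both are drawn as stereocentres, each with a defined configuration.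

One set of geometries, optimised at B3LYP-D3(BJ)/def2-SVP, serves both levels; reaction energies are differences between the separate, relaxed molecules of the two sides; electronic energies in the gas phase are used throughout. For this step the calculation gives a reaction energy of -49.5 kcal/mol at B3LYP-D3(BJ)/def2-SVP and of -45.5 kcal/mol at ωB97M-V/def2-TZVP; that is a shift of +4.0 kcal/mol. In this class, with 98 steps counted, the median shift is +2.0 kcal/mol, with eight of ten between +0.6 kcal/mol and +2.9 kcal/mol; among those counted, this step lies over that span. On a further step of the class, the estimate of the reaction energy at ωB97M-V/def2-TZVP is the value at B3LYP-D3(BJ)/def2-SVP plus 2.0 kcal/mol, with a margin of 1.4 kcal/mol, that span's farthest reach from its median; it is the shift's spread that the margin measures: how near either level comes to the true value is another matter. This step by the rule: -49.5 kcal/mol plus 2.0 kcal/mol comes to -47.5 kcal/mol; the calculation at ωB97M-V/def2-TZVP has -45.5 kcal/mol; the difference, 2.0 kcal/mol, is outside the margin.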